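Start with the groups on the reacting atoms in `Clc1ccc([N:4]=[N+:3]=[N-:8])cc1.C1CC1[C:7]#[CH:6]>>Clc1ccc(-[n:4]2[n:3][n:8][c:7](C3CC3)[cH:6]2)cc1`. N4 is the azide nitrogen that carries the benzene ring, and that ring bears a chlorine para to the azide. N3 sits in the middle of the azide, and N8 is its terminal nitrogen. On the alkyne, C7 carries the cyclopropyl group, and C6 is the terminal carbon with its hydrogen. What must change? Two bonds form, N4-C6 and N8-C7. The product holds a five-membered ring of three nitrogens and two carbons, and it keeps both the chlorinated benzene ring and the cyclopropyl group.

The step drawn here, read from left to right, is a 1,3-dipolar cycloaddition of an azide to an alkyne.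

What is open for you here? How high is the barrier of this step? From which starting point do you count it? And how far does the number move when you change the level?

Fix the convention before any energy: here the level is ωB97M-V/def2-TZVP//B3LYP-D3(BJ)/def2-SVP in the gas phase, energies are told in electronic energy and a barrier is measured from the separated molecules, save where something else is named. How high, then? The calculation gives a barrier of 20.3 kcal/mol in electronic energy above the separated molecules at ωB97M-V/def2-TZVP//B3LYP-D3(BJ)/def2-SVP in the gas phase.

Where do you count from? The two partners can stand apart, as they do for that number. They can also sit in the complex they form at the reactant end of the path. Take that complex as your zero, and the same saddle point carries a barrier of 24.1 kcal/mol in electronic energy above the complex of the two partners at ωB97M-V/def2-TZVP//B3LYP-D3(BJ)/def2-SVP in the gas phase. How far apart do the two zeros lie at the geometry's own level? Counted from the complex of the two partners the barrier in electronic energy at B3LYP-D3(BJ)/def2-SVP in the gas phase is 5.2 kcal/mol higher than counted from the separated molecules. The depth of the complex is no sharp number here: in a double-zeta basis close partners borrow each other's basis functions, and that lowers both the complex and the transition state by a few kcal/mol against the separated molecules.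

Now turn to the second thing you can change. You keep every structure and swap only the level used for the energy. On the geometries optimised at B3LYP-D3(BJ)/def2-SVP, the saddle point's and those of the minima on both sides, the barrier in electronic energy above the separated molecules in the gas phase comes to 14.8 kcal/mol at B3LYP-D3(BJ)/def2-SVP, 18.0 kcal/mol at B3LYP-D3(BJ)/def2-TZVP, 23.2 kcal/mol at M06-2X/def2-TZVP, 19.0 kcal/mol at ωB97X-D/def2-SVP and 20.3 kcal/mol at ωB97M-V/def2-TZVP. What does each shift come to against the geometry's own level? Take them one at a time. Set against B3LYP-D3(BJ)/def2-SVP, B3LYP-D3(BJ)/def2-TZVP//B3LYP-D3(BJ)/def2-SVP raises the barrier, counted from the separated molecules, by 3.2 kcal/mol; both barriers are in electronic energy in the gas phase. Next, set against B3LYP-D3(BJ)/def2-SVP, M06-2X/def2-TZVP//B3LYP-D3(BJ)/def2-SVP raises the barrier, counted from the separated molecules, by 8.4 kcal/mol; both barriers are in electronic energy in the gas phase. Then, set against B3LYP-D3(BJ)/def2-SVP, ωB97X-D/def2-SVP//B3LYP-D3(BJ)/def2-SVP raises the barrier, counted from the separated molecules, by 4.2 kcal/mol; both barriers are in electronic energy in the gas phase.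

Where does the step lead, once the ring has closed? The path closes with a reaction energy that comes to -65.0 kcal/mol in electronic energy between the minima at the two ends of the path at B3LYP-D3(BJ)/def2-SVP in the gas phase. The step delivers a reaction energy that comes to -67.1 kcal/mol in electronic energy between the minima at the two ends of the path at ωB97M-V/def2-TZVP//B3LYP-D3(BJ)/def2-SVP in the gas phase.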